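Here is the step on the board: `CC[N+:3](=[CH2:5])[O-:6].O=[N+]([O-])[C:1]1=[CH:9]CCC1>>CC[N:3]1[CH2:5][C@H:9]2CCC[C@@:1]2([N+](=O)[O-])[O:6]1`. To put names on the two molecules, partner A is `[CH2:5]=[N+:3]([O-:6])CC`, which bears N3, C5 and O6, and partner B is `O=[N+]([O-])[C:1]1=[CH:9]CCC1`, which bears C1 and C9.

We begin with the frontier orbitals of each molecule on its own. Partner A brings the HOMO of partner A at -6.1 eV at B3LYP-D3(BJ)/def2-SVP and the LUMO of partner A at -0.7 eV at B3LYP-D3(BJ)/def2-SVP. Partner B brings the HOMO of partner B at -7.7 eV at B3LYP-D3(BJ)/def2-SVP and the LUMO of partner B at -2.4 eV at B3LYP-D3(BJ)/def2-SVP. Which filled orbital faces which empty one across the smaller gap? Pairing them both ways, the gap from the HOMO of partner B to the LUMO of partner A at B3LYP-D3(BJ)/def2-SVP, 7.0 eV, is larger than the gap from the HOMO of partner A to the LUMO of partner B at B3LYP-D3(BJ)/def2-SVP, 3.7 eV.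

As drawn, from left to right, this step is a 1,3-dipolar cycloaddition of a nitrone to an alkene. The group on the reacting carbon of the ring sits under the dipole's middle atom, and the ring that holds the reacting double bond points away from that atom.

Let us read the drawing atom by atom. Two bonds form, C5-C9 and O6-C1, and together with N3 they close a new ring around the old C1-C9 edge. C5 is a methylene end and carries two hydrogens. O6 carries the negative formal charge, and N3 carries the positive one along with the ethyl group. On the other side, C1 bears the nitro group and C9 bears one hydrogen, and both belong to a carbocycle of five atoms. In the drawn product, C5-N3 drops to a single bond and C9-C1 drops to a single bond. The open questions are plain enough. Do the two new bonds grow at one pace? Where between the two ends does the saddle point lie? Which way does charge move? What does it cost to reach that geometry, and how high is the barrier?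

We look at distances to begin with. The optimised saddle point has C5-C9 at 2.05 Å and O6-C1 at 2.20 Å at the transition state. For comparison, the product end has a C5-C9 distance of 1.54 Å at the product end of the path and an O6-C1 distance of 1.39 Å.

Now we turn to bond orders, and the bond orders are of Wiberg's kind, in the IAO basis and the charges are IAO charges, at B3LYP-D3(BJ)/def2-SVP. Which of the two new bonds has come further? The saddle point carries C5-C9 with a bond order of 0.47 at the transition state and O6-C1 with a bond order of 0.26. Counted as progress, C5-C9 has made 47% of its change in bond order, and O6-C1 has made 25% of its change in bond order. Tracing the whole path, along the path C5-C9 changes before O6-C1, and along the path the bonds change in one stage. As for its place between the ends, this is an early transition state.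

Which partner gives electrons? In the calculation, partner A has given up 0.10 e of charge at the transition state, and partner B has taken up 0.10 e of charge at the transition state.

That leaves the energies, and unless the sentence names something else, read every energy as electronic energy with zero-point energy at ωB97M-V/def2-TZVP on geometries from B3LYP-D3(BJ)/def2-SVP in the gas phase and every barrier as measured from the separated molecules. What does it cost to bend each partner into shape? Here the electronic distortion energy of partner B at B3LYP-D3(BJ)/def2-SVP in the gas phase, 10.4 kcal/mol, is smaller than that of partner A, 13.0 kcal/mol. What do the bent partners get back from each other? The calculation finds an electronic interaction energy of -24.5 kcal/mol between the two distorted partners at the transition state at B3LYP-D3(BJ)/def2-SVP in the gas phase.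

How high is the barrier, then? Going level after level on the same structures (the saddle point and the minima on both sides, from B3LYP-D3(BJ)/def2-SVP), the barrier in electronic energy with zero-point energy above the separated molecules in the gas phase reads 9.6 kcal/mol at B3LYP/6-31G(d), 7.4 kcal/mol at B3LYP-D3(BJ)/def2-TZVP, 8.7 kcal/mol at M06-2X/def2-TZVP and 7.7 kcal/mol at ωB97M-V/def2-TZVP.

And where does the step end? The computed path closes with a reaction energy that comes to -37.2 kcal/mol in electronic energy with zero-point energy between the separate, relaxed molecules of the two sides at ωB97M-V/def2-TZVP//B3LYP-D3(BJ)/def2-SVP in the gas phase.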